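The forecaster could see the structures of both sides and the bonds that change, and it could see no number from the calculation. The reaction as drawn is `O=[N+](c1o[c:8](/[CH:6]=N/NC(c2ccc(Cl)c(Cl)c2)=O)[cH:9][cH:4]1)[O-].F[C:2](F)F>>N(C(=O)c1ccc(c(Cl)c1)Cl)/N=[CH:6]/[C:8]1[C@@H:9]([C:2](F)(F)F)[CH:4]=C([N+]([O-])=O)O1`.

The step is an attack of a small carbon radical at a carbon of a five-membered aromatic ring.

What do the structures show? The substrate carries a five-membered ring with one oxygen. C8 of that ring bears the side chain through C6, and the nitro group stands on the other carbon next to the oxygen. C9 lies between C8 and C4. C2 is the carbon of the trifluoromethyl radical, and the one bond drawn as forming is C9-C2. In the product C9 carries the trifluoromethyl group and one hydrogen, and C8 is drawn as the radical centre.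

How high should the barrier be? The forecaster thought the radical highly reactive and expected a clearly downhill step with an early transition state. It reasoned that the ring would have only modest stabilization to give up. The nitro group should work somewhat against an electrophilic radical, and attack at a beta position should be less favourable than attack at an alpha carbon. The forecaster expected the conjugated hydrazone to offset this by stabilizing the developing radical at C8. The forecaster reasoned that an electronic energy counted from separated molecules would carry no entropy penalty, and that long-range attraction to the large pi system would lower the saddle point. The forecaster concluded that the barrier would be positive and would stand above that of an electron-rich ring because of the nitro group.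

How long should the forming bond be at the saddle point? The forecaster reasoned that an early transition state for radical addition would leave C9-C2 well beyond its final length.

What stands behind the numbers that answer these questions? Energies are gas-phase electronic energy, counted from the separated molecules. The source of both geometries and energies is OrbMol v2 (a neural network potential).

How large is the barrier, then? The addition has a barrier of 3.0 kcal/mol. The blind guess of 4.0 kcal/mol for the barrier lay 1.0 kcal/mol too high. One initial conformer lies behind the barrier.

And what separates the two sides in energy? This step carries a -30.3 kcal/mol reaction energy between the separate, relaxed molecules of the two sides.

Which other bonds differ between the pictures? Three further bonds come into view: the ring bonds C8-C9 and C9-C4 and the side-chain bond C6-C8. The reactant has C8-C9 at 1.36 Å at the start of the path, C9-C4 measuring 1.42 Å at the start of the path and C6-C8 measuring 1.45 Å at the reactant end. The same bonds show C8-C9 at 1.39 Å at the saddle, C9-C4 measuring 1.44 Å in the transition state and C6-C8 measuring 1.44 Å at the saddle. The third picture has C8-C9 measuring 1.50 Å at the path's end, C9-C4 measuring 1.51 Å at the path's end and C6-C8 measuring 1.38 Å at the path's end.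

The new bond remains. The calculation returns C9-C2 of length 1.53 Å at the product end and C9-C2 measuring 2.28 Å in the transition structure. The guess of 2.32 Å for C9-C2 came out 0.04 Å too long. The potential was fitted to ωB97M-V/def2-TZVPD. The energy of the separated reactants was raised by four tenths of a kcal/mol, to match DFT on like steps.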